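`CC(=O)[N:7]=[S@@:3](c1ccccc1)[CH2:5][C:1]([N+](=O)[O-])=[CH2:2]`

The bonds to make and break are C2-N7 and C5-S3, in this reaction: `CC(=O)[N:7]=[S@@:3](c1ccccc1)[CH2:5][C:1]([N+](=O)[O-])=[CH2:2]>>CC(=O)[N:7]([CH2:2][C:1]([N+](=O)[O-])=[CH2:5])[S:3]c1ccccc1`. As drawn, from left to right, this step is a [2,3] rearrangement of an allyl sulfilimine to an N-allyl sulfenamide. On the left, the sulfur S3 carries three groups: a phenyl ring, the methylene carbon C5 on a single bond, and N7 on a double bond. N7 has one further neighbour, the carbonyl carbon of an acetyl group. S3 has a stereo mark in the drawing. C5 is bonded to C1, an alkene carbon that bears the nitro group, and the other end of that alkene is the methylene carbon C2, which has only hydrogens besides C1. On the right, N7 is an amide nitrogen with three single bonds: to the acetyl carbonyl carbon, to S3 and to C2. S3 has two neighbours, N7 and the phenyl ring, and the drawing gives it no stereo mark. C2 is a methylene carbon between N7 and C1. C1 is an alkene carbon bearing the nitro group, and its partner in the double bond is C5, a methylene end on this side. C2-N7 forms, a new bond between the nitrogen and the carbon that was the alkene end in the reactant. C5-S3 breaks. C1-C5 rises to a double bond and C2-C1 drops to a single bond. The sulfur-nitrogen bond is drawn double on the left and single on the right. The comparison is of electronic energies in the gas phase; one set of geometries, optimised at B3LYP-D3(BJ)/def2-SVP, serves both levels; reaction energies are differences between the reactant and the product, each at its lowest located minimum. From B3LYP-D3(BJ)/def2-SVP to ωB97M-V/def2-TZVP this step's reaction energy goes from -28.8 kcal/mol to -22.3 kcal/mol: the reaction energy shifts by +6.5 kcal/mol. Among the 70 steps counted for this class, shifts run from +5.8 kcal/mol to +8.2 kcal/mol in eight cases of ten, with a median of +6.8 kcal/mol; this step is among those counted and lies inside that span. For a further step of this class, the estimate of the reaction energy at ωB97M-V/def2-TZVP is the value at B3LYP-D3(BJ)/def2-SVP plus 6.8 kcal/mol; 1.4 kcal/mol is the margin, that span's farthest reach from its median; that margin is on the change of level alone. This step by the rule: -28.8 kcal/mol plus 6.8 kcal/mol comes to -22.0 kcal/mol; at ωB97M-V/def2-TZVP the calculation gives -22.3 kcal/mol; the two values lie 0.3 kcal/mol apart, inside the margin; taken over unchanged, the value at B3LYP-D3(BJ)/def2-SVP would lie 6.5 kcal/mol from the one at ωB97M-V/def2-TZVP.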